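Look at what is drawn, and start with the two reactants, `[CH:3]1=[C:5](c2cccnc2)[CH2:4]O[CH2:6]1` and `[CH:3]1=[C:5](Oc2ccccc2)[CH2:4]O[CH2:6]1`. Each is a five-membered ring holding one oxygen and one double bond. The double bond joins C5 and C3, and the saturated carbons C4 and C6 flank the ring oxygen. C4 bears H4 and C6 bears H6. Where does the one change sit? It sits on C5, which carries a 3-pyridyl group in one member and a phenoxy group in the other. C5 is bonded to C4, the carbon that loses H4. C6, the other carbon that loses a hydrogen, is bonded to C3 and the ring oxygen.

What must happen in the step? You can read it off the drawing: H4-H6 forms, H4-C4 breaks and C6-H6 breaks. C4-C5 and C3-C6 rise to double bonds, C5-C3 drops to a single bond, and the ring ends as a furan.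

What would you expect from the structures alone? The forecaster reasoned that the phenoxy oxygen would conjugate its lone pair into the double bond of the reactant. That conjugation should be worth less at the transition state. The forecaster reasoned that the reactant would be stabilised more than the transition state, and that this would push up the barrier of the phenoxy member. The 3-pyridyl group was thought to conjugate in a similar way in reactant and product, and its mild acceptor character might help the transition state. The forecaster expected the 3-pyridyl member to have the lower barrier. It reasoned that the group would act on an alkene carbon away from the hydrogen-bearing atoms, which would limit the gap.

Here is the convention for the energies: what follows is electronic energy at ωB97M-V/def2-TZVP on geometries from B3LYP-D3(BJ)/def2-SVP in the gas phase wherever nothing else is named, with each barrier counted from the reactant at its lowest located minimum. The blind forecast that the 3-pyridyl member would have the lower barrier holds: the barrier in electronic energy above the reactant at its lowest located minimum at ωB97M-V/def2-TZVP//B3LYP-D3(BJ)/def2-SVP in the gas phase for the phenoxy member, 55.9 kcal/mol, is higher than that for the 3-pyridyl member, 54.1 kcal/mol. On the size of the gap, the blind forecast of 1.5 kcal/mol for the gap by which the 3-pyridyl member would lie below the other, both barriers taken in electronic energy above the reactant at its lowest located minimum at ωB97M-V/def2-TZVP//B3LYP-D3(BJ)/def2-SVP in the gas phase, came out 0.3 kcal/mol too small, which counts as a hit. Going from one member to the other, the barrier in electronic energy above the reactant at its lowest located minimum at ωB97M-V/def2-TZVP//B3LYP-D3(BJ)/def2-SVP in the gas phase of the phenoxy member lies 1.8 kcal/mol above that of the 3-pyridyl member.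

Now turn to the transition states, and note that charges are IAO charges and bond orders are Wiberg bond orders in the IAO basis, at B3LYP-D3(BJ)/def2-SVP. Where on the path do they stand? The transition state is central in both members.

The group stands on C5, bonded to C4. The bond to ask about next is H4-C4, and then C6-H6. H4-C4 at the transition state of the 3-pyridyl member, 1.50 Å, and C6-H6, 1.52 Å, are about the same. In the other member, H4-C4 at the transition state of the phenoxy member, 1.51 Å, and C6-H6, 1.51 Å, are about the same. How far has each bond come? C6-H6 and H4-C4 are about equally far along at the transition state of the 3-pyridyl member. Likewise, H4-C4 and C6-H6 are about equally far along at the transition state of the phenoxy member.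

What about the new bond and the reacting atoms across the pair? The two members are about the same in the H4-H6 distance, the H4-C4 distance, the C6-H6 distance, the charge on H4, the charge on C4, the charge on C6 and the charge on H6, all at the transition state.

Where does the step end? The reaction energy in electronic energy between the separate, relaxed molecules of the two sides at ωB97M-V/def2-TZVP//B3LYP-D3(BJ)/def2-SVP in the gas phase for the phenoxy member, 18.0 kcal/mol, is higher than that for the 3-pyridyl member, 14.7 kcal/mol.

Finally, take the barriers from the method that produced the geometries: the barrier in electronic energy above the reactant at its lowest located minimum at B3LYP-D3(BJ)/def2-SVP in the gas phase for the 3-pyridyl member, 51.4 kcal/mol, is lower than that for the phenoxy member, 52.5 kcal/mol.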